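Notes to self on a hydrogen shift in `N[c:3]1[cH:9][cH:6]c(O)[nH]1`. What sits where comes before anything else. The ring has five atoms: one nitrogen that carries a hydrogen, and four carbons. C3 is a ring carbon next to that nitrogen, and it bears the amino group. C9 is its ring neighbour on the other side and carries H9. C6 comes next after C9 and has its own hydrogen. The remaining ring carbon bears the hydroxyl group and closes the ring back to the nitrogen.

The labelled reaction is `N[c:3]1[nH]c(O)[cH:6][cH:9]1>>N[C@@H:3]1N[C+](O)[CH:6]=[C-:9]1`. The bond C9-H9 breaks. The bond C3-H9 forms. In the product `N[C@H:3]1[C-:9]=[CH:6][C+](O)N1`, C3 holds four single bonds, C9 is drawn with a negative formal charge, and the carbon with the hydroxyl group is drawn with a positive one. The reacting atoms H9, C3 and C9 make a ring of three atoms at the transition state.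

Now what one would expect from the drawings alone. The forecaster pictured a single migration of one hydrogen across one carbon-carbon bond, so it expected no intermediate and no separable second event. The forecaster reasoned that the bridged arrangement would leave H9 poorly bonded to both carbons, and that the ring would give up its cyclic delocalisation on the way. It thought the amino and hydroxyl groups could not compensate for that cost, so the barrier should lie in the range of uncatalysed hydrogen migrations on unsaturated carbon. The forecaster judged that the product would lie above the reactant, so the transition state should look like the product. From the same argument it expected the breaking bond to stretch before the forming bond shortened.

Two conventions before any number. For the energies, energies are given in electronic energy at B3LYP-D3(BJ)/def2-SVP in the gas phase, unless something else is named, and a barrier is counted from the minimum at the reactant end of the path. For the bonds, by bond order is meant the Wiberg bond order in the IAO basis.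

Now along the path, from the reactant end. The thing to watch is H9 between its two carbons. On the way up, 30% into the stretch of the path in which the bonds change, the electronic energy at B3LYP-D3(BJ)/def2-SVP in the gas phase stands at 61.0 kcal/mol above the minimum at the reactant end of the path; C3-H9 is 1.48 Å long (bond order 0.22), C9-H9 is 1.22 Å long (0.69).

How high is the top? The calculation gives a 69.2 kcal/mol barrier in electronic energy above the minimum at the reactant end of the path at B3LYP-D3(BJ)/def2-SVP in the gas phase. A single point on the same geometry gives a 65.8 kcal/mol barrier in electronic energy above the minimum at the reactant end of the path at ωB97M-V/def2-TZVP//B3LYP-D3(BJ)/def2-SVP in the gas phase. On the height, the blind forecast of 62.0 kcal/mol for the barrier in electronic energy above the minimum at the reactant end of the path at B3LYP-D3(BJ)/def2-SVP in the gas phase came out 7.2 kcal/mol too low.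

Where on the path does the top stand? By the calculation, the transition state comes at 55% of the stretch of the path in which the bonds change. On its position, the blind forecast that the transition state would be late holds: judged by how far the bond changes have come, the transition state is late.

Next, look at H9 on the product side of the top. There, 77% into the stretch of the path in which the bonds change, the electronic energy at B3LYP-D3(BJ)/def2-SVP in the gas phase stands at 65.7 kcal/mol above the minimum at the reactant end of the path; C3-H9 is 1.15 Å long (bond order 0.76), C9-H9 is 1.68 Å long (0.14).

How do the two bonds to H9 stand relative to each other? By the calculation, C9-H9 is half changed at 45% of the stretch of the path in which the bonds change, and C3-H9 is half changed at 48% of that stretch. At the top, C9-H9 and C3-H9 are about equally far along at the transition state. On the sequence, the blind forecast that C9-H9 would change before C3-H9 along the path stays open: the calculation does not settle it.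

That leaves the shape of the path as a whole: the forecast that the path would run in one stage holds: along the path the bonds change in one stage.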